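Take `C/[N:2]=[C:3](\N)N[O:6][C:7](N)=O>>C[N:2]([C:7](N)=O)[C:3]1(N)N[O:6]1`: C7-N2 and C3-O6 have to form and C7-O6 has to break, but what does that mean for this molecule?

A carbon-nitrogen bond forms, a carbon-oxygen bond forms, a carbon-oxygen bond breaks and a carbon-nitrogen double bond becomes a single bond: this step and the other members of its class, steps that start from one molecule, taken from a public data set and computed anew, share this pattern of bonds. For the class it counts which bonds change and which of them share an atom, nothing else in the molecule; no member has more than 9 non-hydrogen atoms.

Start with the reactant, one open-chain molecule with no formal charge. C3 carries a double bond to N2, an amino group, and a nitrogen bearing one hydrogen. That nitrogen is single-bonded to O6, and the chain runs on from O6 to C7. N2 carries a methyl group besides its double bond to C3. C7 is a carbonyl carbon: it bears a doubly bonded oxygen and an amino group, and its third bond goes to O6, which makes it the centre of a carbamoyl group on O6. C7-O6 breaks and C7-N2 forms, so the carbamoyl group is bonded to N2 in the product. C3-N2 drops to a single bond, and C3-O6 forms. What is new in the product is a three-membered ring of C3, O6 and the nitrogen that linked them. C3 now bears four single bonds, to N2, O6, the ring nitrogen and the amino group, and N2 bears the methyl group, C3 and C7.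

The two barriers are taken from the minimum at the reactant end of the path; one level serves throughout, B3LYP-D3(BJ)/def2-SVP in the gas phase, for geometries and harmonic frequencies too; in this class one molecule passes through the saddle point. Zero-point energy is what a molecule's vibrations keep at absolute zero; a barrier takes in its change from starting point to saddle point. -0.4 kcal/mol: that is the correction of this step, whose barrier is 43.5 kcal/mol in electronic energy and 43.1 kcal/mol with zero-point energy. Among 64 steps of this class the correction runs from -3.2 kcal/mol to -1.3 kcal/mol in four cases of five, with -2.2 kcal/mol as its median; the step told here lies over that range. With 2.2 kcal/mol taken off, the electronic barrier met the barrier with zero-point energy within 1.0 kcal/mol in at least four of five counted steps; the same serves for a further step of the class. Tried on this step: 43.5 kcal/mol with 2.2 kcal/mol taken off comes to 41.3 kcal/mol; the calculation gives 43.1 kcal/mol: 1.8 kcal/mol off, outside the margin.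

How often such an estimate holds was counted on some computed cases of the class; for further cases it may hold less often.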